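Two bonds have to be made in `Br[c:6]1o[cH:9][cH:1][cH:7]1.C[N:2]=[O:3]>>C[N:2]1[C@H:9]2O[C@:6](Br)([CH:7]=[CH:1]2)[O:3]1`: C9-N2 forms and C6-O3 forms. The furan `Br[c:6]1[cH:7][cH:1][cH:9]o1` offers the two ring carbons next to its oxygen, C9 with a hydrogen and C6 with the bromine. The nitroso compound `C[N:2]=[O:3]` offers both ends of its double bond, N2 with the methyl group and O3. Within the furan, C9-C1 drops to a single bond and C7-C6 drops to a single bond, while C1-C7 rises to a double bond. N2-O3 drops to a single bond. No bond of the drawn structures is broken outright. The product `C[N:2]1[O:3][C@@:6]2(Br)[CH:7]=[CH:1][C@@H:9]1O2` is bicyclic, with the furan oxygen as a bridge between C9 and C6. At the transition state the reacting atoms C9, C1, C7, C6, O3 and N2 form a ring of six atoms, and the approach is exo. How high does this saddle point lie above its starting materials? And how much does the answer depend on the method that evaluates the energy, when the geometries stay fixed? A convention comes before any value: unless something else is named, an energy here is an electronic energy at ωB97M-V/def2-TZVP on geometries from B3LYP-D3(BJ)/def2-SVP in the gas phase, and a barrier is counted from the separated molecules. Under this convention the calculation yields a 22.8 kcal/mol barrier in electronic energy above the separated molecules at ωB97M-V/def2-TZVP//B3LYP-D3(BJ)/def2-SVP in the gas phase. The same saddle point carries other values as well: keeping the structures of the saddle point and of the minima on both sides as B3LYP-D3(BJ)/def2-SVP gave them, the barrier in electronic energy above the separated molecules in the gas phase is 16.0 kcal/mol at B3LYP-D3(BJ)/def2-SVP, 19.9 kcal/mol at M06-2X/6-31G(d), 16.9 kcal/mol at PBE0-D3(BJ)/def2-TZVP, 20.6 kcal/mol at ωB97X-D/def2-SVP and 22.8 kcal/mol at ωB97M-V/def2-TZVP. Each of these can be set against the method that supplied the geometries. For the hybrid with the triple-zeta basis, in electronic energy in the gas phase, the change from B3LYP-D3(BJ)/def2-SVP to PBE0-D3(BJ)/def2-TZVP//B3LYP-D3(BJ)/def2-SVP moves the barrier, counted from the separated molecules, by 0.9 kcal/mol, which counts as about the same. For the second functional in the series, in electronic energy in the gas phase, the change from B3LYP-D3(BJ)/def2-SVP to M06-2X/6-31G(d)//B3LYP-D3(BJ)/def2-SVP raises the barrier, counted from the separated molecules, by 3.9 kcal/mol. For the range-separated functional in the small basis, in electronic energy in the gas phase, the change from B3LYP-D3(BJ)/def2-SVP to ωB97X-D/def2-SVP//B3LYP-D3(BJ)/def2-SVP raises the barrier, counted from the separated molecules, by 4.6 kcal/mol.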